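`N#CC[N:1]=[N+:7]=[N-:8].C/[CH:4]=[CH:3]/CO>>C[C@@H:4]1[N:8]=[N:7][N:1](CC#N)[C@H:3]1CO`

`N#CC[N:1]=[N+:7]=[N-:8].C/[CH:3]=[CH:4]/C>>C[C@H:3]1[N:1](CC#N)[N:7]=[N:8][C@@H:4]1C`

Read from left to right, both reactions drawn here are of one class: each is a 1,3-dipolar cycloaddition of an azide to an alkene.

The hydroxymethyl member and the methyl member differ in one group: C3 of the alkene carries a hydroxymethyl group in the hydroxymethyl member and a methyl group in the methyl member. The rest of the drawing is common to the two. The azide partner is cyanomethyl azide, a chain of three nitrogens, N1, N7 and N8, with the cyanomethyl group on N1. The alkene partner is a trans alkene with its double bond between C3 and C4, and C4 carries a methyl group. In both reactions two bonds form: N1-C3 forms between one end of the azide and one alkene carbon, and N8-C4 forms between the other end of the azide and the other alkene carbon. No bond breaks. C3-C4 drops to a single bond, N1-N7 drops to a single bond, and N7-N8 is drawn double on both sides. The changed group sits directly on C3, an atom that gains a bond to N1. Each product is a triazoline, a five-membered ring of N1, N7, N8, C4 and C3.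

Either member's barrier starts from the separated molecules; all barriers here are electronic energies in the gas phase; no structure is optimised anew for either level: the geometries are those of B3LYP-D3(BJ)/def2-SVP; at 1.0 kcal/mol or less a gap counts as too close to call. The hydroxymethyl member's barrier stands at 18.3 kcal/mol and the methyl member's at 19.9 kcal/mol at B3LYP/def2-SVP; the gap is 1.6 kcal/mol, and the lower barrier is the hydroxymethyl member's. At B3LYP-D3(BJ)/def2-SVP the barrier is 10.4 kcal/mol for the hydroxymethyl member and 12.5 kcal/mol for the methyl member; the hydroxymethyl member's is the lower by 2.1 kcal/mol. With the change of level the hydroxymethyl member's barrier moves by -7.9 kcal/mol and the methyl member's by -7.4 kcal/mol; the methyl member's barrier less the hydroxymethyl member's makes a gap of +1.6 kcal/mol before the change and of +2.1 kcal/mol after, a move of 0.5 kcal/mol. Over 490 counted pairs, made of 505 reactions of this class, a gap moves by 0.6 kcal/mol in the median where a barrier moves by 7.5 kcal/mol (sizes alone), and by 1.3 kcal/mol or less in eight pairs of ten; 267 of the pairs have a gap that is called at B3LYP/def2-SVP: at B3LYP-D3(BJ)/def2-SVP the order is kept in 218 of these, turned round in 1 and too close to call in 48; the count holds this pair too. For a further pair of this class, the gap at B3LYP-D3(BJ)/def2-SVP is usually found within 1.3 kcal/mol of the gap at B3LYP/def2-SVP; against a gap's 0.6 kcal/mol, a barrier's own median move is 7.5 kcal/mol: twice as much or more; the 1.3 kcal/mol comes from the spread of the gaps' moves and holds nothing of the error of either level. With 0.5 kcal/mol, the move of this pair's gap lies within the 1.3 kcal/mol that eight of ten keep; the hydroxymethyl member has the lower barrier at B3LYP/def2-SVP and at B3LYP-D3(BJ)/def2-SVP alike: the order holds.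

How often such an estimate holds was counted on some computed cases of the class; for further cases it may hold less often.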